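`[CH:3]#[N+:8][NH-:2].C[C:4](C1CC1)=[CH2:7]`

Look at the ring of five atoms in which everything happens: C3, N8 and N2 come from `C#[N+][NH-]`, and C4 and C7 come from `C=C(C)C1CC1`. You can trace the ring yourself in the labelled reaction, `[CH:3]#[N+:8][NH-:2].C[C:4](C1CC1)=[CH2:7]>>C[C@@:4]1(C2CC2)[NH:2][N:8]=[CH:3][CH2:7]1`. C3 is the carbon end of the three-atom partner and N2 is its nitrogen end, with N8 between them. In the alkene, C7 is the methylene end, while C4 carries a methyl group and a cyclopropyl group. Which bonds are new? C3-C7 forms and N2-C4 forms, so the two ends of one partner are tied to the two ends of the other. Inside the partners, C3-N8 drops to a double bond and C7-C4 drops to a single bond. The product is `C[C@]1(C2CC2)CC=NN1`.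

Now you want the barrier. How high is it, and counted from where? Those are two questions, and a convention has to come before any answer. For everything I quote, the level is ωB97M-V/def2-TZVP//B3LYP-D3(BJ)/def2-SVP in the gas phase and the energies are given in electronic energy, unless something else is named; a barrier is counted from the separated molecules.

With that settled, the saddle point has a barrier in electronic energy above the separated molecules at ωB97M-V/def2-TZVP//B3LYP-D3(BJ)/def2-SVP in the gas phase that comes to 8.7 kcal/mol.

What if you move the zero? The count has a second possible starting point. Seen from it, the same saddle point has a barrier in electronic energy above the complex of the two partners at ωB97M-V/def2-TZVP//B3LYP-D3(BJ)/def2-SVP in the gas phase that comes to 13.3 kcal/mol.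

Next, hold the geometries fixed and change only the level at which the energy is evaluated. What does each level give? Side by side: keeping the structures of the saddle point and of the minima on both sides as B3LYP-D3(BJ)/def2-SVP gave them, the barrier in electronic energy above the separated molecules in the gas phase is 4.9 kcal/mol at B3LYP-D3(BJ)/def2-SVP, 6.7 kcal/mol at PBE0-D3(BJ)/def2-TZVP, 7.9 kcal/mol at ωB97X-D/def2-SVP, 10.3 kcal/mol at ωB97X-D/def2-TZVP and 8.7 kcal/mol at ωB97M-V/def2-TZVP.

You can also read each of these against the level that supplied the geometries. For one functional, going from B3LYP-D3(BJ)/def2-SVP to PBE0-D3(BJ)/def2-TZVP//B3LYP-D3(BJ)/def2-SVP, in electronic energy in the gas phase, raises the barrier, counted from the separated molecules, by 1.7 kcal/mol. For another, still in the small basis, going from B3LYP-D3(BJ)/def2-SVP to ωB97X-D/def2-SVP//B3LYP-D3(BJ)/def2-SVP, in electronic energy in the gas phase, raises the barrier, counted from the separated molecules, by 2.9 kcal/mol. With the basis changed too, going from B3LYP-D3(BJ)/def2-SVP to ωB97X-D/def2-TZVP//B3LYP-D3(BJ)/def2-SVP, in electronic energy in the gas phase, raises the barrier, counted from the separated molecules, by 5.3 kcal/mol.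

One item remains, and it returns you to the two zeros, this time at the geometry's own level. There, counted from the complex of the two partners the barrier in electronic energy at B3LYP-D3(BJ)/def2-SVP in the gas phase is 6.2 kcal/mol higher than counted from the separated molecules. Keep basis-set superposition in mind: with a double-zeta basis, partners that sit close use each other's basis functions, so the complex and the saddle point both come out a few kcal/mol too low relative to the separated molecules.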